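Look at what is drawn on the board, and leave every energy aside for a moment. You have two molecules, the azide `CS(=O)(=O)[N:9]=[N+:2]=[N-:8]` and the alkyne `COB(OC)[C:7]#[CH:6]`. In the azide, three nitrogens stand in a chain. N9 at one end carries a methanesulfonyl group, N2 sits in the middle, and N8 at the other end bears no substituent. In the alkyne, C7 carries a dimethoxyboryl group, with two methoxy groups on the boron, and C6 carries a hydrogen. So each end of the azide has two carbons to choose from.

What has to happen? Two new bonds form between the ends of the azide and the two alkyne carbons. Either way you arrive at a ring of five atoms, three nitrogens and two carbons. Which carbon goes to which nitrogen? That is the fork. On the substituted carbon at substituted nitrogen path, N9-C7 and N8-C6 form, and the product is `COB(OC)[c:7]1[cH:6][n:8][n:2][n:9]1S(C)(=O)=O`. There the sulfonyl group and the boryl group stand on neighbouring ring atoms. On the substituted carbon at terminal nitrogen path, N9-C6 and N8-C7 form, and the product is `COB(OC)[c:7]1[cH:6][n:9](S(C)(=O)=O)[n:2][n:8]1`. There C6 lies between the two atoms that carry these groups.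

What would you expect from the structures alone? The forecaster mistakenly reasoned that the sulfonyl group would make N9 the electrophilic end of the azide, when that end is in fact the terminal N8. It reasoned, also mistakenly, that N8 would keep the larger share of nucleophilic character, which in an azide belongs to the substituted nitrogen, N9. It thought that the boryl group would act as an acceptor on C7. The forecaster expected that two groups on neighbouring ring atoms would press on each other in the transition state. From those premises the forecaster argued that N8 would add well to the carbon next to boron and that N9 would reach for the unencumbered carbon, but it was probably wrong to treat C7 as the electrophilic carbon, since a boryl acceptor tends to give that role to C6. The forecaster expected that the substituted carbon at terminal nitrogen path would have the lower barrier. The forecaster judged that this preference would not be overwhelming.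

In what follows, the level is ωB97M-V/def2-TZVP//B3LYP-D3(BJ)/def2-SVP in the gas phase, the energies are given in electronic energy and a barrier is counted from the separated molecules, unless something else is named. The blind forecast that the substituted carbon at terminal nitrogen path would have the lower barrier does not hold: the barrier in electronic energy above the separated molecules at ωB97M-V/def2-TZVP//B3LYP-D3(BJ)/def2-SVP in the gas phase on the substituted carbon at substituted nitrogen path, 15.6 kcal/mol, is lower than that on the substituted carbon at terminal nitrogen path, 17.4 kcal/mol. Turning to the size of the gap, the blind forecast of 2.0 kcal/mol for the gap by which the substituted carbon at terminal nitrogen path would lie below the other, both barriers taken in electronic energy above the separated molecules at ωB97M-V/def2-TZVP//B3LYP-D3(BJ)/def2-SVP in the gas phase, came out 3.8 kcal/mol too large. The substituted carbon at substituted nitrogen path is favoured over the substituted carbon at terminal nitrogen path, of the paths computed, and the barrier in electronic energy above the separated molecules at ωB97M-V/def2-TZVP//B3LYP-D3(BJ)/def2-SVP in the gas phase of the substituted carbon at substituted nitrogen path lies 1.8 kcal/mol below that of the substituted carbon at terminal nitrogen path.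

Now you can look inside the two transition states, and you need one convention for that: by bond order is meant the Wiberg bond order in the IAO basis, by charge the IAO charge, at B3LYP-D3(BJ)/def2-SVP. The transition state is early in both paths. How far have the new bonds come? Take the path that joins N9 to C7: N9-C7 has covered 18% of the way to its product bond order at the transition state of the substituted carbon at substituted nitrogen path, and N8-C6 has covered 29% of the way to its product bond order. Now take the path that joins N9 to C6: N9-C6 has covered 26% of the way to its product bond order at the transition state of the substituted carbon at terminal nitrogen path, and N8-C7 has covered 23% of the way to its product bond order. Does either bond stand out on that path? At the transition state of the substituted carbon at terminal nitrogen path, N9-C6 and N8-C7 are about equally far along.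

What about the charges on the azide ends? The two paths are about the same in the charge on N9 and the charge on N8, all at the transition state. That leaves the two alkyne carbons to inspect. In one transition state you find C7 with a charge of -0.10 e at the transition state of the substituted carbon at substituted nitrogen path and C6 with a charge of -0.18 e. The other transition state has C6 with a charge of -0.14 e at the transition state of the substituted carbon at terminal nitrogen path and C7 with a charge of -0.17 e.

And the two products, drawn at the fork? The reaction energy in electronic energy between the separate, relaxed molecules of the two sides at ωB97M-V/def2-TZVP//B3LYP-D3(BJ)/def2-SVP in the gas phase on the substituted carbon at terminal nitrogen path, -63.6 kcal/mol, and that on the substituted carbon at substituted nitrogen path, -63.7 kcal/mol, are about the same. Finally, look at the geometry's own level: the barrier in electronic energy above the separated molecules at B3LYP-D3(BJ)/def2-SVP in the gas phase on the substituted carbon at substituted nitrogen path, 6.7 kcal/mol, is lower than that on the substituted carbon at terminal nitrogen path, 11.2 kcal/mol.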